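`O=[C:6]=[CH:7]Br.C1CC([CH:1]=[O:2])C1`

Notes on this series of four, for later use. Two bonds have to be made in every member: C7-C1 forms and C6-O2 forms. No bond breaks as drawn. C7-C6 drops to a single bond, and C1-O2 drops to a single bond. The aldehyde carbon C1 ends up joined to C7, the ketene carbon that carries the bromine, and the aldehyde oxygen O2 ends up joined to C6, the ketene carbon that keeps its own oxygen as a carbonyl. Written out for the cyclobutyl member, the reaction is `O=[C:6]=[CH:7]Br.C1CC([CH:1]=[O:2])C1>>O=[C:6]1[C@@H:7](Br)[C@H:1](C2CCC2)[O:2]1`.

Each product as drawn holds a four-membered ring of three carbons and one oxygen. Its atoms run C1, C7, C6, O2 and back to C1. Counting neighbours helps me keep the change straight. C1 goes from three neighbours to four, and C7 does as well. C6 goes from two neighbours to three, and O2 goes from one neighbour to two. The bromine stays on C7 and the hydrogen on C7 stays there too. In each drawn product, C1 and C7 are both stereocentres.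

One reactant is common to all four: `O=C=CBr`. The group that varies stands on C1, a reacting atom. The other reactant is an aldehyde, and here the members part ways. The cyclobutyl member starts from `O=CC1CCC1`, whose group is a saturated ring of four carbons. The propyl member starts from `CCCC=O`, whose group is an open chain of three carbons. The 3,5-difluorophenyl member starts from `O=Cc1cc(F)cc(F)c1`, whose group is a benzene ring with fluorine at both meta positions. The dimethoxymethyl member starts from `COC(C=O)OC`, whose group is a single carbon carrying two methoxy groups.

Two ways to sort them. By the atom bonded to C1: the cyclobutyl, propyl and dimethoxymethyl members all put a saturated carbon there, and the 3,5-difluorophenyl member puts a carbon of the benzene ring there. By what the group holds besides carbon and hydrogen: cyclobutyl and propyl hold nothing else, 3,5-difluorophenyl holds fluorine on the ring, and dimethoxymethyl holds two oxygens on the carbon bonded to C1.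

The drawings stop there. They say which atoms end up bonded, and they are silent on the energies and on how the two new bonds share the work. Three things I want on record, as questions. How high is the barrier in each member? How far has each new bond come at the transition state? What else changes from member to member along with the barrier?

Barriers come first. For these notes, barriers are counted from the separated molecules; unless something else is named they are given in electronic energy, in the gas phase, at ωB97M-V/def2-TZVP//B3LYP-D3(BJ)/def2-SVP. According to the calculation, in rising order of the barrier in electronic energy above the separated molecules at ωB97M-V/def2-TZVP//B3LYP-D3(BJ)/def2-SVP in the gas phase: the dimethoxymethyl member, 15.8 kcal/mol; the cyclobutyl member, 17.0 kcal/mol; the 3,5-difluorophenyl member, 18.4 kcal/mol, and the propyl member, 18.7 kcal/mol, about the same. The calculation has a range of 2.9 kcal/mol between the lowest and the highest value of the barrier in electronic energy above the separated molecules at ωB97M-V/def2-TZVP//B3LYP-D3(BJ)/def2-SVP in the gas phase in the series.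

Now the bonds at the transition state. For this part, bond orders are Wiberg bond orders in the IAO basis, at B3LYP-D3(BJ)/def2-SVP. Where on the path does the transition state sit? The transition state is early in all four members.

Which of the two new bonds has come further in each member? Start with the group that puts two oxygens next to C1: C7-C1 stands at 32% of its change in bond order at the transition state of the dimethoxymethyl member, and C6-O2 stands at 34% of its change in bond order. At the transition state of the dimethoxymethyl member, C6-O2 and C7-C1 are about equally far along. Now the group with the benzene ring: C7-C1 stands at 22% of its change in bond order at the transition state of the 3,5-difluorophenyl member, and C6-O2 stands at 55% of its change in bond order. At the transition state of the 3,5-difluorophenyl member, C7-C1 is less advanced than C6-O2. Next come the two groups of carbon and hydrogen alone. C7-C1 stands at 27% of its change in bond order at the transition state of the cyclobutyl member, and C6-O2 stands at 50% of its change in bond order. C7-C1 stands at 27% of its change in bond order at the transition state of the propyl member, and C6-O2 stands at 49% of its change in bond order.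

One figure per member helps when I look across the series. The two forming bonds have made 33% of their change in bond order on average at the transition state of the dimethoxymethyl member, and the two forming bonds have made 39% of their change in bond order on average at the transition state of the 3,5-difluorophenyl member. The two forming bonds have made 38% of their change in bond order on average at the transition state of the cyclobutyl member, and the two forming bonds have made 38% of their change in bond order on average at the transition state of the propyl member.

How evenly do the two new bonds change? As a single value for each member, in rising order of the synchronicity at the transition state: the 3,5-difluorophenyl member, 0.58; the cyclobutyl member, 0.70, and the propyl member, 0.71, about the same; the dimethoxymethyl member, 0.97.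

One quantity remains, the energy between the two sides of each reaction. As computed, in rising order of the reaction energy in electronic energy between the separate, relaxed molecules of the two sides at ωB97M-V/def2-TZVP//B3LYP-D3(BJ)/def2-SVP in the gas phase: the dimethoxymethyl member, -41.3 kcal/mol; the cyclobutyl member, -38.2 kcal/mol; the propyl member, -36.8 kcal/mol; the 3,5-difluorophenyl member, -33.8 kcal/mol. Does the reaction energy go along with the barrier here? Among the four members, in every pair that differs in both, the lower barrier in electronic energy above the separated molecules at ωB97M-V/def2-TZVP//B3LYP-D3(BJ)/def2-SVP in the gas phase goes with the lower reaction energy between the separate, relaxed molecules of the two sides.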